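`[CH:5]#[N+:9][NH-:1].CN(C)C(=O)[CH:7]=[C:6](C)C>>CN(C)C(=O)[C@@H:7]1[CH:5]=[N:9][NH:1][C:6]1(C)C`

`[CH:5]#[N+:9][NH-:1].CCOC(=O)[CH:7]=[C:6](C)C>>CCOC(=O)[C@@H:7]1[CH:5]=[N:9][NH:1][C:6]1(C)C`

Taken from left to right as drawn, each of the two reactions is a 1,3-dipolar cycloaddition of a nitrile imine to an alkene.

The dimethylcarbamoyl member carries a dimethylcarbamoyl group on C7 and the ethoxycarbonyl member an ethoxycarbonyl group on C7; that group is the single change between the two structures. On the left-hand side of each reaction stand two separate molecules: the nitrile imine, an open chain of C5, N9 and N1 with a triple bond C5-N9, a positive formal charge on N9 and a negative one on N1, and the alkene, with its double bond C7-C6. On the right-hand side stands one molecule, which contains a ring of five atoms: C7, C5, N9, N1 and C6. The right-hand side has two bonds that the left-hand side has not, C5-C7 and N1-C6. No bond between these atoms is gone altogether: C7-C6 drops to a single bond, C5-N9 stands as a double bond, and the two formal charges are gone. The changed group is bonded through its carbonyl carbon to C7 on both sides, so it sits directly on an atom whose bonds change. On the left-hand side C7 is an end of the alkene double bond; on the right-hand side it is a ring atom between C5 and C6.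

Which member has the lower, that is the more negative, reaction energy is said only for differences above 1.0 kcal/mol; the reaction energies compared are electronic ones, for the gas phase; the structures of reactants and products were optimised once, at B3LYP-D3(BJ)/def2-SVP, and both levels use them; a reaction energy is, for both members, the difference between the separate, relaxed molecules of the two sides, left-hand side subtracted from right-hand side.

The reaction energies at B3LYP-D3(BJ)/def2-SVP are -60.3 kcal/mol (the dimethylcarbamoyl member) and -59.2 kcal/mol (the ethoxycarbonyl member); the difference comes to 1.1 kcal/mol, and the lower value belongs to the dimethylcarbamoyl member.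

The dimethylcarbamoyl member's reaction energy at B3LYP-D3(BJ)/def2-TZVP amounts to -53.8 kcal/mol, the ethoxycarbonyl member's to -52.7 kcal/mol: a difference of 1.1 kcal/mol, and the dimethylcarbamoyl member lies lower.

The difference, the ethoxycarbonyl member's reaction energy less the dimethylcarbamoyl member's, is what a formal exchange would cost or give: the ethoxycarbonyl member's reaction forwards together with the dimethylcarbamoyl member's backwards.

As the level changes, the dimethylcarbamoyl member's reaction energy shifts by +6.5 kcal/mol, the ethoxycarbonyl member's by +6.5 kcal/mol; the difference is +1.1 kcal/mol both times: unchanged to the tenth.

The count for this class covers 178 pairs built from 213 reactions: a reaction energy shifts by 7.2 kcal/mol in the median, a difference by 0.4 kcal/mol (sizes only); eight in ten differences change by 0.9 kcal/mol at most; a lower member is named at B3LYP-D3(BJ)/def2-SVP in 123 pairs; at B3LYP-D3(BJ)/def2-TZVP that member stays lower in 111, gives way in 1, and the call is too close in 11; this pair is one of the pairs counted for the class.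

Looking ahead to the next pair of this class, the difference at B3LYP-D3(BJ)/def2-SVP serves as the estimate at B3LYP-D3(BJ)/def2-TZVP, to within 0.9 kcal/mol eight times out of ten; in 111 of the 123 ranked pairs the lower member stays the same; for a single reaction energy the median shift is 7.2 kcal/mol: at least twice a difference's 0.4 kcal/mol; agreement between the two settings is counted; the accuracy of either level is a separate matter.

In this pair the difference is the same to the tenth at both settings, within the rule's 0.9 kcal/mol; at B3LYP-D3(BJ)/def2-SVP as at B3LYP-D3(BJ)/def2-TZVP, the lower reaction energy belongs to the dimethylcarbamoyl member.

How often such an estimate holds was counted on some computed cases of the class; for further cases it may hold less often.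

The reaction energies are better taken from ωB97M-V/def2-TZVP, which on the same geometries gives -66.7 kcal/mol for the dimethylcarbamoyl member and -65.9 kcal/mol for the ethoxycarbonyl member.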